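The bonds to name in `C[C:4](C)=[N+:6](c1ccco1)[BH3-:8]>>C[CH:4](C)[N:6](c1ccco1)[BH2:8]` are H8-C4, which forms, and B8-H8, which breaks.

What else can be read from the two sides? On the left, C4 carries two methyl groups and a double bond to N6. N6 also bears the furan ring and B8, and B8 holds H8 and two further hydrogens. N6 has a formal positive charge and B8 a formal negative one. On the right, C4 carries the former H8 beside its two methyl groups, C4-N6 drops to a single bond, and both formal charges are gone. The five-membered furan ring is drawn alike on both sides. B8 and C4 are both bonded to N6, so H8 passes between two neighbours of one nitrogen atom.

The step drawn here, read from left to right, is a hydride shift from boron to carbon in the Lewis adduct of a borane and an imine. The step starts from the Lewis adduct of the borane and the imine, and the B-N bond stays; the saddle point and the path are computed here for that adduct alone, in the gas phase.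

Where do the energies of this step come from? The saddle point and the minima on both sides were optimised at B3LYP-D3(BJ)/def2-SVP in the gas phase. Every other level named below is a single point on those geometries. Unless something else is named, an energy here is an electronic energy at B3LYP-D3(BJ)/def2-SVP in the gas phase and a barrier is counted from the reactant at its lowest located minimum.

How high does the saddle point lie between these two structures? The calculation gives a 23.2 kcal/mol barrier in electronic energy above the reactant at its lowest located minimum at B3LYP-D3(BJ)/def2-SVP in the gas phase.

What do the other levels give for that saddle point? Take the change of basis set alone, then one functional after another. The single point with the other basis set yields a 23.6 kcal/mol barrier in electronic energy above the reactant at its lowest located minimum at B3LYP-D3(BJ)/6-31G(d)//B3LYP-D3(BJ)/def2-SVP in the gas phase. The next single point yields a 22.2 kcal/mol barrier in electronic energy above the reactant at its lowest located minimum at M06-2X/def2-TZVP//B3LYP-D3(BJ)/def2-SVP in the gas phase. The remaining one yields a 22.2 kcal/mol barrier in electronic energy above the reactant at its lowest located minimum at ωB97X-D/def2-TZVP//B3LYP-D3(BJ)/def2-SVP in the gas phase.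

What separates the product, with the former H8 on C4, from the reactant? The optimised minima stand apart by a reaction energy of -26.8 kcal/mol in electronic energy between the reactant and the product, each at its lowest located minimum at B3LYP-D3(BJ)/def2-SVP in the gas phase. Taken in the same order, the single points begin with a reaction energy of -26.1 kcal/mol in electronic energy between the reactant and the product, each at its lowest located minimum at B3LYP-D3(BJ)/6-31G(d)//B3LYP-D3(BJ)/def2-SVP in the gas phase. Next stands a reaction energy of -28.3 kcal/mol in electronic energy between the reactant and the product, each at its lowest located minimum at M06-2X/def2-TZVP//B3LYP-D3(BJ)/def2-SVP in the gas phase. The remaining single point has a reaction energy of -28.1 kcal/mol in electronic energy between the reactant and the product, each at its lowest located minimum at ωB97X-D/def2-TZVP//B3LYP-D3(BJ)/def2-SVP in the gas phase.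

How far does each single point stand from the level of the geometries, for the barrier? Again the change of basis set comes at the start, and going from B3LYP-D3(BJ)/def2-SVP to B3LYP-D3(BJ)/6-31G(d)//B3LYP-D3(BJ)/def2-SVP, in electronic energy in the gas phase, moves the barrier, counted from the reactant at its lowest located minimum, by 0.4 kcal/mol: the two values count as about the same. For the next single point, going from B3LYP-D3(BJ)/def2-SVP to M06-2X/def2-TZVP//B3LYP-D3(BJ)/def2-SVP, in electronic energy in the gas phase, moves the barrier, counted from the reactant at its lowest located minimum, by 1.0 kcal/mol: the two values count as about the same. For the remaining one, going from B3LYP-D3(BJ)/def2-SVP to ωB97X-D/def2-TZVP//B3LYP-D3(BJ)/def2-SVP, in electronic energy in the gas phase, moves the barrier, counted from the reactant at its lowest located minimum, by 1.0 kcal/mol: the two values count as about the same.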